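What does the step `COC(=O)[C:6]1=[C:3](OC(C)=O)[N:7](C)[C:8](=[O:10])[C:2]1=[O:4]>>COC(=O)[C:6](/[C:3](OC(C)=O)=[N:7]/C)=[C:2]=[O:4].[C-:8]#[O+:10]` do to its bonds, and what barrier does it have? The step drawn here, read from left to right, is a loss of carbon monoxide from a pyrrole-2,3-dione to an imidoylketene.

Two bonds have to break, N7-C8 and C8-C2, and no bond forms between atoms that are apart in the reactant. Both of these bonds end at C8, the atom that departs with O10.

The reactant `COC(=O)[C:6]1=[C:3](OC(C)=O)[N:7](C)[C:8](=[O:10])[C:2]1=[O:4]` is a five-membered ring of N7, C8, C2, C6 and C3. Two neighbouring ring carbons bear carbonyl oxygens: O10 sits on C8 and O4 on C2. N7 bears a methyl group and is bonded to C3 and C8. C3 bears an acetoxy group through its oxygen, and a double bond joins it to C6. C6 bears a methyl ester group and is bonded to C2.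

With both bonds to C8 broken, the ring is open. N7-C3 rises to a double bond, C2-C6 rises to a double bond, and C6-C3 drops to a single bond. C8-O10 rises to a triple bond, drawn with a negative charge on C8 and a positive charge on O10; this is `[C-:8]#[O+:10]`, in which O10 is the sole neighbour of C8. C2-O4 is a double bond in both drawings.

New in the open-chain product `C/[N:7]=[C:3](\OC(C)=O)[C:6](=[C:2]=[O:4])C(=O)OC` is the ketene unit, in which C2 has C6 and O4 as its neighbours and a double bond to each, and the imine unit, in which C3 bears the acetoxy group and a double bond to the methyl-bearing N7.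

The geometries come from B3LYP-D3(BJ)/def2-SVP; the barriers, electronic energies in the gas phase, count from the reactant at its lowest located minimum. -2.7 kcal/mol: by so much this step's barrier moves from B3LYP-D3(BJ)/def2-SVP, 42.4 kcal/mol, to ωB97M-V/def2-TZVP, 39.7 kcal/mol. Among the 84 steps of its class computed alike the median move is -2.6 kcal/mol; between -3.9 kcal/mol and -1.6 kcal/mol lie eight of ten: this step lies inside that span. Add the class's median to a barrier at B3LYP-D3(BJ)/def2-SVP: in eight of ten or more of these steps the sum lay within 1.3 kcal/mol of the barrier at ωB97M-V/def2-TZVP; on a next step of the class allow for as much. For this step too the sum came within the allowance: 39.8 kcal/mol, 0.1 kcal/mol from its barrier at ωB97M-V/def2-TZVP.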